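`C1C(CCOC1)C(N1CCCN(CC1)C(=O)N(c1[c:1]c(n[nH]1)C(C)(C)C)C[CH:6]=[CH2:5])=O`

The bonds to look at in this step are C5-C1 and C5-C6: `C1C(CCOC1)C(N1CCCN(CC1)C(=O)N(c1[c:1]c(n[nH]1)C(C)(C)C)C[CH:6]=[CH2:5])=O>>C1N(C(=O)N2C[CH:6][CH2:5][c:1]3c2[nH]nc3C(C)(C)C)CCN(CC1)C(=O)C1CCOCC1`. C5-C1 forms as a new bond, and C5-C6 falls to a single bond. As drawn, the step is a six-membered ring closure by an aryl radical on an allyl group.

The drawn reactant has a five-membered ring with two adjacent nitrogens. C1 is the radical carbon of that ring. On one side of C1 stands the ring carbon with the tert-butyl group; on the other stands the ring carbon with the nitrogen that holds the allyl group. That nitrogen also carries a carbonyl group, and the carbonyl links it to a seven-membered ring. C5 is the terminal methylene of the allyl group. C6 is the inner carbon of that group, joined through one methylene to the nitrogen. In the product, C6 carries the unpaired electron.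

How close have C5 and C1 come at the transition state, and how long is C5-C6 there? The calculation places C5-C1 measuring 2.35 Å at the transition state, beside C5-C6 measuring 1.34 Å at the transition state. For comparison, the two drawn forms of this bond show C5-C6 of length 1.32 Å at the start of the path and C5-C6 measuring 1.49 Å at the path's end. The new bond has C5-C1 of length 1.50 Å at the end of the path.

How large is the barrier, and where does the step finish? Here values are gas-phase electronic energy, counted from the reactant-side minimum. Behind structures and energies stands a neural network potential, OrbMol v2. The ring closure has a barrier that comes to 4.3 kcal/mol. The step carries a reaction energy of -45.1 kcal/mol between the path's two minima. The barrier is that of one initial conformer. The potential mimics ωB97M-V with def2-TZVPD.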